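`CC[C@@H:2]([CH2:3]C(F)(F)F)[N+:7](C)(C)[O-:9]`

Notes to self on this step. C2 carries an ethyl group, one hydrogen and the cationic nitrogen N7, and it is a stereocentre as drawn. N7 also bears two methyl groups and the oxygen O9, with a formal plus charge on N7 and a formal minus charge on O9. Next door, C3 is a methylene carbon: it has two hydrogens, one of them named H3, and the trifluoromethyl group.

The reaction as drawn: `CC[C@@H:2]([CH2:3]C(F)(F)F)[N+:7](C)(C)[O-:9]>>CC/[CH:2]=[CH:3]\C(F)(F)F.C[N:7](C)[OH:9]`

The step drawn here, read from left to right, is a Cope elimination.

Reading the labels across the arrow, one bond forms and two break. H3-C3 breaks and H3 ends up on the oxygen, in the new H3-O9 bond. C2-N7 breaks as well, which separates the nitrogen from the carbon chain. C3-C2 rises to a double bond. In the new alkene, C2 bears the ethyl group and one hydrogen, C3 bears the trifluoromethyl group and one hydrogen, and the ethyl and trifluoromethyl groups are cis across the double bond as drawn. The second product is a neutral hydroxylamine, with both formal charges gone.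

Geometries from B3LYP-D3(BJ)/def2-SVP; on them electronic energies in the gas phase, barriers from the reactant at its lowest located minimum. This step's barrier reads 12.6 kcal/mol at B3LYP-D3(BJ)/def2-SVP and 15.2 kcal/mol at B3LYP-D3(BJ)/def2-TZVP, a move by +2.6 kcal/mol. The median move among 81 steps of its class computed alike is +2.8 kcal/mol; eight of ten are found in the span from +1.5 kcal/mol to +3.7 kcal/mol: this step lies inside that span. Take the barrier at B3LYP-D3(BJ)/def2-SVP of a next step computed alike and add the median of its class; the barrier at B3LYP-D3(BJ)/def2-TZVP should lie within 1.3 kcal/mol of that: no fewer than eight of ten counted steps lay within the allowance. By themselves this step's two barriers differ by 2.6 kcal/mol; once the median is added the distance is 0.2 kcal/mol (the sum: 15.4 kcal/mol): within the allowance. This step is itself among the 81 steps counted.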